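The bonds at stake in `C[B:6](C)[C@@H:3]1[CH:2]=[CH:9][CH:1]=[C:7]1C(F)(F)F>>C[B:6](C)[C@H:2]1[CH:3]=[C:7](C(F)(F)F)[CH:1]=[CH:9]1`: B6-C2 forms and B6-C3 breaks. As drawn, from left to right, this step is a [1,5]-sigmatropic shift of a boryl group around a cyclopentadiene ring.

Reading the drawing: the ring has five carbons, C3, C2, C9, C1 and C7. Boron carries two methyl groups and starts on C3, and C7 carries the trifluoromethyl group. C3 has two ring neighbours, C2 and C7, and boron goes to C2, the neighbour without that group. The double bonds have to rearrange in the same step. C2-C9 drops to a single bond and C1-C7 drops to a single bond, while C3-C7 rises to a double bond and C9-C1 rises to a double bond.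

The saddle point and the minima on both sides were optimised at B3LYP-D3(BJ)/def2-SVP, and every other level here is a single point on those geometries. Open questions: how high is this saddle point, what does each other level give for it, and how far does each of those numbers sit from the value at the geometry's own level?

For these notes, what follows is electronic energy at B3LYP-D3(BJ)/def2-SVP in the gas phase wherever nothing else is named, with each barrier counted from the reactant at its lowest located minimum. The boryl shift carries a barrier of 6.6 kcal/mol in electronic energy above the reactant at its lowest located minimum at B3LYP-D3(BJ)/def2-SVP in the gas phase. Swapping the basis set gives a barrier of 6.7 kcal/mol in electronic energy above the reactant at its lowest located minimum at B3LYP-D3(BJ)/6-31G(d)//B3LYP-D3(BJ)/def2-SVP in the gas phase. The other functional on the original basis set gives a barrier of 3.6 kcal/mol in electronic energy above the reactant at its lowest located minimum at PBE0-D3(BJ)/def2-SVP//B3LYP-D3(BJ)/def2-SVP in the gas phase. That same functional on the remaining basis set gives a barrier of 3.7 kcal/mol in electronic energy above the reactant at its lowest located minimum at PBE0-D3(BJ)/def2-TZVP//B3LYP-D3(BJ)/def2-SVP in the gas phase.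

Now the two ends of the step. The isomers are separated by a 2.1 kcal/mol reaction energy in electronic energy between the separate, relaxed molecules of the two sides at B3LYP-D3(BJ)/def2-SVP in the gas phase. The basis-set swap gives a 2.0 kcal/mol reaction energy in electronic energy between the separate, relaxed molecules of the two sides at B3LYP-D3(BJ)/6-31G(d)//B3LYP-D3(BJ)/def2-SVP in the gas phase. The other functional gives a 1.6 kcal/mol reaction energy in electronic energy between the separate, relaxed molecules of the two sides at PBE0-D3(BJ)/def2-SVP//B3LYP-D3(BJ)/def2-SVP in the gas phase on the original basis set and a 0.8 kcal/mol reaction energy in electronic energy between the separate, relaxed molecules of the two sides at PBE0-D3(BJ)/def2-TZVP//B3LYP-D3(BJ)/def2-SVP in the gas phase on the remaining one.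

Back to the saddle point, taking the levels one at a time in the same order. For the basis-set swap, in electronic energy in the gas phase, the change from B3LYP-D3(BJ)/def2-SVP to B3LYP-D3(BJ)/6-31G(d)//B3LYP-D3(BJ)/def2-SVP moves the barrier, counted from the reactant at its lowest located minimum, by 0.1 kcal/mol, which counts as about the same. For the other functional, in electronic energy in the gas phase, the change from B3LYP-D3(BJ)/def2-SVP to PBE0-D3(BJ)/def2-SVP//B3LYP-D3(BJ)/def2-SVP lowers the barrier, counted from the reactant at its lowest located minimum, by 3.0 kcal/mol. And for that functional on the remaining basis set, in electronic energy in the gas phase, the change from B3LYP-D3(BJ)/def2-SVP to PBE0-D3(BJ)/def2-TZVP//B3LYP-D3(BJ)/def2-SVP lowers the barrier, counted from the reactant at its lowest located minimum, by 2.9 kcal/mol.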